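The reaction as drawn, `C=C[N:9]=[N+:3]=[N-:4].CCC[C:2]#[C:7]C>>C=C[n:9]1[n:3][n:4][c:2](CCC)[c:7]1C`, places a vinyl group on N9, a propyl chain on C2 and a methyl group on C7. N4 carries no substituent, and C2 and C7 are the two ends of the triple bond. Two bonds form, N9-C7 and N4-C2. The product carries a five-membered ring.

As drawn, from left to right, this step is a 1,3-dipolar cycloaddition of an azide to an alkyne.

The forecaster reasoned that the alkyne had no electron-withdrawing group to lower its orbital energies. The forecaster judged that the vinyl group would polarize the azide only weakly toward the alkyne. The forecaster reasoned that the azide would have to bend and the alkyne would have to distort. The forecaster concluded that these points should push the barrier up. For the energy of the whole step, the forecaster reasoned that two pi bonds would be traded for two new sigma bonds. It expected the new ring to add to the energy released.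

Any comparison of numbers needs a convention: the level is ωB97M-V/def2-TZVP//B3LYP-D3(BJ)/def2-SVP in the gas phase, the energies are given in electronic energy and a barrier is counted from the separated molecules, unless something else is named. The calculation arrives at a 21.2 kcal/mol barrier in electronic energy above the separated molecules at ωB97M-V/def2-TZVP//B3LYP-D3(BJ)/def2-SVP in the gas phase. On the height of the saddle point, the blind forecast of 27.0 kcal/mol for the barrier in electronic energy above the separated molecules at ωB97M-V/def2-TZVP//B3LYP-D3(BJ)/def2-SVP in the gas phase was 5.8 kcal/mol too high.

The separated molecules are one possible start of the count. The complex of the partners is another, and it yields a 25.5 kcal/mol barrier in electronic energy above the complex of the two partners at ωB97M-V/def2-TZVP//B3LYP-D3(BJ)/def2-SVP in the gas phase. The same two starting points can be compared at the level of the geometries. Counted from the complex of the two partners the barrier in electronic energy at B3LYP-D3(BJ)/def2-SVP in the gas phase is 5.7 kcal/mol higher than counted from the separated molecules. One caution: in a basis of this size each partner borrows the other's basis functions once the two are close, which lowers the complex and the transition state by a few kcal/mol against the separated molecules (basis-set superposition).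

The next question concerns the method alone, with the structures kept as they are. Across the methods, the barrier in electronic energy above the separated molecules in the gas phase, always with the saddle point and the minima on both sides as optimised at B3LYP-D3(BJ)/def2-SVP, comes to 14.9 kcal/mol at B3LYP-D3(BJ)/def2-SVP, 20.0 kcal/mol at B3LYP/6-31G(d), 13.8 kcal/mol at B3LYP-D3(BJ)/6-31G(d), 23.1 kcal/mol at ωB97X-D/def2-TZVP and 21.2 kcal/mol at ωB97M-V/def2-TZVP. Each value can also be set against the level of the geometries. From B3LYP-D3(BJ)/def2-SVP to B3LYP/6-31G(d)//B3LYP-D3(BJ)/def2-SVP the barrier, counted from the separated molecules, rises by 5.1 kcal/mol; both barriers are in electronic energy in the gas phase. Adding the dispersion term to that small basis changes the comparison: from B3LYP-D3(BJ)/def2-SVP to B3LYP-D3(BJ)/6-31G(d)//B3LYP-D3(BJ)/def2-SVP the barrier, counted from the separated molecules, falls by 1.1 kcal/mol; both barriers are in electronic energy in the gas phase. For the remaining method, from B3LYP-D3(BJ)/def2-SVP to ωB97X-D/def2-TZVP//B3LYP-D3(BJ)/def2-SVP the barrier, counted from the separated molecules, rises by 8.2 kcal/mol; both barriers are in electronic energy in the gas phase.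

Continuum treatments of a solvent come last, two for each of two solvents. The barrier, counted from the separated molecules, rises by 1.5 kcal/mol on the way from the gas phase into a conductor-like polarizable continuum model of acetonitrile, at B3LYP-D3(BJ)/def2-SVP, in electronic energy. The second treatment of that solvent stands beside it: the barrier, counted from the separated molecules, moves by 0.8 kcal/mol on the way from the gas phase into the SMD (solvation model based on density) continuum model of acetonitrile, at B3LYP-D3(BJ)/def2-SVP, in electronic energy: the two values count as about the same. The other solvent comes next. The barrier, counted from the separated molecules, moves by 0.9 kcal/mol on the way from the gas phase into a conductor-like polarizable continuum model of toluene, at B3LYP-D3(BJ)/def2-SVP, in electronic energy: the two values count as about the same. Its second treatment completes the set: the barrier, counted from the separated molecules, moves by 0.2 kcal/mol on the way from the gas phase into the SMD (solvation model based on density) continuum model of toluene, at B3LYP-D3(BJ)/def2-SVP, in electronic energy: the two values count as about the same.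

What remains is where the step leads. The path ends at a reaction energy that comes to -66.4 kcal/mol in electronic energy between the minima at the two ends of the path at ωB97M-V/def2-TZVP//B3LYP-D3(BJ)/def2-SVP in the gas phase. The geometries' own level gives a reaction energy that comes to -64.3 kcal/mol in electronic energy between the minima at the two ends of the path at B3LYP-D3(BJ)/def2-SVP in the gas phase. The separate molecules give a reaction energy that comes to -71.1 kcal/mol in electronic energy between the separate, relaxed molecules of the two sides at ωB97M-V/def2-TZVP//B3LYP-D3(BJ)/def2-SVP in the gas phase. The blind forecast of -60.0 kcal/mol for the reaction energy in electronic energy between the separate, relaxed molecules of the two sides at ωB97M-V/def2-TZVP//B3LYP-D3(BJ)/def2-SVP in the gas phase was 11.1 kcal/mol too high.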